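Notes to self on this cycloaddition. Reading the drawn structures: in `CO/[CH:4]=[CH:5]\[CH:3]=[CH2:7]` the methoxy group sits on C4, one end of the four-carbon chain C4, C5, C3, C7, and the other end, C7, is a plain methylene carbon. In `O=[N+]([O-])[CH:2]=[CH2:1]` the nitro group sits on C2, and C1 is the unsubstituted methylene end. The product `CO[C@H:4]1[CH:5]=[CH:3][CH2:7][CH2:1][C@H:2]1[N+](=O)[O-]` has the methoxy carbon C4 joined directly to the nitro carbon C2, and the two methylene ends are joined to each other.

Bond bookkeeping from the drawings. C7-C1 forms and C4-C2 forms. C7-C3 drops to a single bond, C5-C4 drops to a single bond, and C1-C2 drops to a single bond. C3-C5 rises to a double bond. At the saddle point the reacting atoms form a ring of six atoms, and the approach is exo.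

One thing to keep straight for later: the saddle point and the minima on both sides were optimised at B3LYP-D3(BJ)/def2-SVP, and all other levels are single points on those structures.

Questions I want answered. How high is the barrier at the geometry's own level? What do the other levels give for this same saddle point? How does each one stand against the geometry's own level, and in which direction?

Convention before any energy: barriers are counted from the separated molecules; unless something else is named they are given in electronic energy, in the gas phase, at B3LYP-D3(BJ)/def2-SVP.

At the optimisation level itself the calculation finds a 5.6 kcal/mol barrier in electronic energy above the separated molecules at B3LYP-D3(BJ)/def2-SVP in the gas phase. Keeping the same family name and going through the rest in turn, next comes a 14.3 kcal/mol barrier in electronic energy above the separated molecules at B3LYP/6-31G(d)//B3LYP-D3(BJ)/def2-SVP in the gas phase. The following level yields an 8.0 kcal/mol barrier in electronic energy above the separated molecules at M06-2X/6-31G(d)//B3LYP-D3(BJ)/def2-SVP in the gas phase. Its partner with the other basis set has a 10.2 kcal/mol barrier in electronic energy above the separated molecules at M06-2X/6-311+G(d,p)//B3LYP-D3(BJ)/def2-SVP in the gas phase. Then there is a 4.1 kcal/mol barrier in electronic energy above the separated molecules at PBE0-D3(BJ)/def2-SVP//B3LYP-D3(BJ)/def2-SVP in the gas phase. The closing entry of the series is a 15.1 kcal/mol barrier in electronic energy above the separated molecules at ωB97M-V/def2-TZVP//B3LYP-D3(BJ)/def2-SVP in the gas phase.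

Reaction energies, two for reference. The optimisation level has a reaction energy of -45.5 kcal/mol in electronic energy between the separate, relaxed molecules of the two sides at B3LYP-D3(BJ)/def2-SVP in the gas phase. For the closing level of the series the computed value is a reaction energy of -47.5 kcal/mol in electronic energy between the separate, relaxed molecules of the two sides at ωB97M-V/def2-TZVP//B3LYP-D3(BJ)/def2-SVP in the gas phase.

Now the shifts, same order of levels. In electronic energy in the gas phase, the change from B3LYP-D3(BJ)/def2-SVP to B3LYP/6-31G(d)//B3LYP-D3(BJ)/def2-SVP raises the barrier, counted from the separated molecules, by 8.7 kcal/mol. In electronic energy in the gas phase, the change from B3LYP-D3(BJ)/def2-SVP to M06-2X/6-31G(d)//B3LYP-D3(BJ)/def2-SVP raises the barrier, counted from the separated molecules, by 2.3 kcal/mol. In electronic energy in the gas phase, the change from B3LYP-D3(BJ)/def2-SVP to M06-2X/6-311+G(d,p)//B3LYP-D3(BJ)/def2-SVP raises the barrier, counted from the separated molecules, by 4.5 kcal/mol. In electronic energy in the gas phase, the change from B3LYP-D3(BJ)/def2-SVP to PBE0-D3(BJ)/def2-SVP//B3LYP-D3(BJ)/def2-SVP lowers the barrier, counted from the separated molecules, by 1.5 kcal/mol. In electronic energy in the gas phase, the change from B3LYP-D3(BJ)/def2-SVP to ωB97M-V/def2-TZVP//B3LYP-D3(BJ)/def2-SVP raises the barrier, counted from the separated molecules, by 9.4 kcal/mol.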